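Two reactants stand at the start: `C=C/[CH:1]=[N+:5](/C)[CH2-:6]` and `C[C:2]#[C:4]c1ccco1`. In the first, C1 carries a vinyl group and a double bond to N5. N5 bears a methyl group and the formal positive charge, and C6 is a bare methylene end with the formal negative charge. In the second, a triple bond joins C2 to C4. C2 carries a methyl group, and C4 carries a furan ring, attached through the ring carbon next to its oxygen.

The two ends of the three-atom unit, C1 and C6, can meet the two alkyne carbons in two ways. Path 2 is drawn as `C=C/[CH:1]=[N+:5](/C)[CH2-:6].C[C:2]#[C:4]c1ccco1>>C=C[C@H:1]1[N:5](C)[CH2:6][C:2](C)=[C:4]1c1ccco1`. Here C1-C4 and C6-C2 form. Path 1 is drawn as `C=C/[CH:1]=[N+:5](/C)[CH2-:6].C[C:2]#[C:4]c1ccco1>>C=C[C@@H:1]1[N:5](C)[CH2:6][C:4](c2ccco2)=[C:2]1C`. Here C1-C2 and C6-C4 form. In each reaction C1-N5 drops to a single bond, and the former triple bond is drawn double in the product. Each product holds a five-membered ring containing N5, with the vinyl group on C1. On path 2 the furan ring stands on the ring carbon next to C1; on path 1 the methyl group stands there.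

The forecaster reasoned that the vinyl group would spread the negative character at C1 over its extra double bond. The forecaster reasoned that C6 would therefore be the better nucleophilic end. A bond starting at C2 should send electron density through C4 into the furan ring. The forecaster thought that this density would be stabilized there. The forecaster thought that a bond starting at C4 would push density onto C2, and that its methyl group could do little with it. The forecaster expected that path 2 would have the lower barrier.

Unless something else is named, an energy here is an electronic energy at ωB97M-V/def2-TZVP on geometries from B3LYP-D3(BJ)/def2-SVP in the gas phase and a barrier is counted from the separated molecules. The barriers themselves: the blind forecast that path 2 would have the lower barrier does not hold: the barrier in electronic energy above the separated molecules at ωB97M-V/def2-TZVP//B3LYP-D3(BJ)/def2-SVP in the gas phase on path 2, 1.0 kcal/mol, and that on path 1, 0.4 kcal/mol, are about the same. Side by side, the barrier in electronic energy above the separated molecules at ωB97M-V/def2-TZVP//B3LYP-D3(BJ)/def2-SVP in the gas phase of path 1 and that of path 2 lie 0.6 kcal/mol apart, which counts as about the same. Path 1 and path 2 lie too close to name a winner. The products are `C=C[C@@H]1C(c2ccco2)=C(C)CN1C` on path 2 and `C=C[C@H]1C(C)=C(c2ccco2)CN1C` on path 1, and the reaction energy in electronic energy between the separate, relaxed molecules of the two sides at ωB97M-V/def2-TZVP//B3LYP-D3(BJ)/def2-SVP in the gas phase on path 2, -82.7 kcal/mol, and that on path 1, -83.3 kcal/mol, are about the same.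

By bond order is meant the Wiberg bond order in the IAO basis, at B3LYP-D3(BJ)/def2-SVP. Two new bonds are under way at each saddle point. C1-C4 stands at 10% of its change in bond order at the transition state of path 2, and C6-C2 stands at 26% of its change in bond order. At the transition state of path 2, C6-C2 is further along than C1-C4. Path 1 has its own pair of forming bonds. C1-C2 stands at 16% of its change in bond order at the transition state of path 1, and C6-C4 stands at 22% of its change in bond order. For each pair as a whole, the mean share of their change in bond order that the two forming bonds have made at the transition state of path 2, 18%, and that at the transition state of path 1, 19%, are about the same. The transition state is early in both paths. On the balance between the two forming bonds, the synchronicity at the transition state of path 1, 0.85, is larger than that at the transition state of path 2, 0.54. The geometry's own level also has a pair of barriers: the barrier in electronic energy above the separated molecules at B3LYP-D3(BJ)/def2-SVP in the gas phase on path 2, -3.5 kcal/mol, is lower than that on path 1, -2.2 kcal/mol.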